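How close does a forecast made from the structures alone come to the calculation for this step?

Let us begin with what the forecaster could see, and what not. It had the structures, the bonds that change, the level and the medium in front of it, and it had no number of the calculation. Here is the reaction as it was drawn: `CC/[CH:8]=[N+:6](/C)[CH2-:3].COC[C:1]#[CH:9]>>CC[C@H:8]1[N:6](C)[CH2:3][CH:9]=[C:1]1COC`.

As drawn, from left to right, this step is a 1,3-dipolar cycloaddition of an azomethine ylide to an alkyne.

Partner A is `[CH2-:3]/[N+:6](C)=[CH:8]\CC`, which bears C3, N6 and C8, and partner B is `[CH:9]#[C:1]COC`, which bears C1 and C9.

Take the partners one at a time. In partner A, N6 carries a methyl group and is joined to C3, a methylene end, and to C8, which bears an ethyl group. In partner B, C9 is the terminal alkyne carbon and C1 bears the methoxymethyl group. The new bonds are C8-C1 and C3-C9, and the product holds a five-membered ring.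

Now follow the forecaster's thinking. The forecaster reasoned that a ylide with no stabilising group should be a high-lying dipole that adds readily even to a plain alkyne. It expected the methoxymethyl group to give the triple bond no real activation. The forecaster reasoned that this should raise the barrier somewhat above that of electron-poor alkynes. The forecaster expected the reactivity of the ylide and the large energy released on forming the ring to keep the climb in check.

For the lengths, the forecaster looked at the ends of the two partners. The forecaster argued that C3 and C9 should meet more easily as the two unsubstituted ends. It thought that the inductive pull of the ether group should make C9 the more electrophilic alkyne carbon. The forecaster expected C3-C9 to be the shorter forming bond at the transition state. The forecaster expected C8-C1 to stay longer, with an ethyl group on C8 and the methoxymethyl group on C1. Finally, the forecaster concluded that a strongly exothermic step with a low barrier should have an early transition state.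

Now we can turn to the calculation, one item at a time. It locates a saddle point with a single imaginary frequency of 250i cm-1. The optimised structure there has C8-C1 measuring 2.55 Å at the transition state.

The forecast of 2.50 Å for C8-C1 is 0.05 Å shorter than the calculated value and counts as a hit.

Now look at the other new bond, with C3-C9 measuring 2.50 Å.

The forecast of 2.25 Å for C3-C9 is 0.25 Å shorter than the calculated value.

The finished ring has C8-C1 measuring 1.51 Å at the product end of the path and C3-C9 measuring 1.50 Å. In the motion across the saddle point, C8-C1 makes up 36% of the stretching of the two forming bonds in the imaginary mode, and C3-C9 makes up 64% of the stretching of the two forming bonds in the imaginary mode.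

Next come the energies, and here the level is ωB97M-V/def2-TZVP//B3LYP-D3(BJ)/def2-SVP in the gas phase, the energies are given in electronic energy and a barrier is counted from the separated molecules, unless something else is named. For the whole step the calculation gives a -87.0 kcal/mol reaction energy at ωB97M-V/def2-TZVP//B3LYP-D3(BJ)/def2-SVP in the gas phase, in electronic energy, between the separate, relaxed molecules of the two sides. One figure for the climb is a barrier of 3.4 kcal/mol at B3LYP/6-31G(d)//B3LYP-D3(BJ)/def2-SVP in the gas phase, in electronic energy, above the separated molecules. A second figure is a barrier of 3.7 kcal/mol at ωB97M-V/def2-TZVP//B3LYP-D3(BJ)/def2-SVP in the gas phase, in electronic energy, above the complex of the two partners. The third figure is a barrier of -0.2 kcal/mol at ωB97M-V/def2-TZVP//B3LYP-D3(BJ)/def2-SVP in the gas phase, in electronic energy, above the separated molecules.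

The blind forecast of 12.0 kcal/mol for the barrier in electronic energy above the separated molecules at ωB97M-V/def2-TZVP//B3LYP-D3(BJ)/def2-SVP in the gas phase lies 12.2 kcal/mol over the calculated value.

The minus sign means that the saddle point lies below the separated molecules, which first bind to a complex 3.9 kcal/mol below them.

What does it cost to bring the partners into shape? The electronic distortion energy of partner A at B3LYP-D3(BJ)/def2-SVP in the gas phase, 5.9 kcal/mol, and that of partner B, 5.2 kcal/mol, are about the same. Against this cost stands an electronic interaction energy of -14.2 kcal/mol between the two distorted partners at the transition state at B3LYP-D3(BJ)/def2-SVP in the gas phase. On the frontier orbitals of the partners, the gap from the HOMO of partner A to the LUMO of partner B at B3LYP-D3(BJ)/def2-SVP, 4.7 eV, is smaller than the gap from the HOMO of partner B to the LUMO of partner A at B3LYP-D3(BJ)/def2-SVP, 7.4 eV.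

One question remains: where on the path does the saddle point lie? The bond orders are of Wiberg's kind, in the IAO basis and the charges are IAO charges, at B3LYP-D3(BJ)/def2-SVP. The saddle point has C8-C1 with a bond order of 0.18 at the transition state and C3-C9 with a bond order of 0.21. The bonds of the old frameworks stand at C8-N6 with a bond order of 1.33, C3-N6 with a bond order of 1.34 and C1-C9 with a bond order of 2.64. C8-C1 has made 15% of its change in bond order, and C3-C9 has made 18% of its change in bond order. On average the two forming bonds stand at 17% of their change in bond order. The pair of new bonds shows a synchronicity of 0.92 at the transition state, and the path has a single stage.

On the position of the saddle point, the blind forecast that the transition state would be early holds: the transition state is early.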